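`C[C:5](C)=[S+:1][O-:3].FC(F)(F)c1ccc([C:4]#[CH:9])cc1`

Let me read the drawings. `C[C:5](C)=[S+:1][O-:3]` has two methyl groups on C5, C5 is double-bonded to S1, and S1 carries O3. The partner is a terminal alkyne. C9 carries hydrogen, and C4 carries the group that varies. In one member that group is 4-(trifluoromethyl)phenyl, in `C#Cc1ccc(C(F)(F)F)cc1`. In the other it is difluoromethyl, in `C#CC(F)F`. The reaction I am working through, for the aryl member, is `C[C:5](C)=[S+:1][O-:3].FC(F)(F)c1ccc([C:4]#[CH:9])cc1>>C[C:5]1(C)[S:1][O:3][C:4](c2ccc(C(F)(F)F)cc2)=[CH:9]1`. Two bonds must form: C5-C9 and O3-C4. That closes a ring of five atoms: C5, S1, O3, C4 and C9. The varied group stands directly on C4, an atom that gains a bond.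

What should the change do to the barrier? The forecaster reasoned that both groups would draw electron density from the alkyne. It argued that the aryl ring would conjugate with the triple bond and lower its empty orbital. The forecaster thought that the ring would also spread any charge developing on C4. It expected the difluoromethyl group to act through its single bonds alone. The forecaster concluded that the aryl alkyne would have the lower barrier by a clear gap.

Unless something else is named, an energy here is an electronic energy at ωB97M-V/def2-TZVP on geometries from B3LYP-D3(BJ)/def2-SVP in the gas phase, and a barrier is counted from the separated molecules. The blind forecast that the 4-(trifluoromethyl)phenyl member would have the lower barrier does not hold: the barrier in electronic energy above the separated molecules at ωB97M-V/def2-TZVP//B3LYP-D3(BJ)/def2-SVP in the gas phase for the 4-(trifluoromethyl)phenyl member, 23.3 kcal/mol, is higher than that for the difluoromethyl member, 21.0 kcal/mol. On the size of the gap, the blind forecast of 2.0 kcal/mol for the gap by which the 4-(trifluoromethyl)phenyl member would lie below the other, both barriers taken in electronic energy above the separated molecules at ωB97M-V/def2-TZVP//B3LYP-D3(BJ)/def2-SVP in the gas phase, came out 4.3 kcal/mol too large. Going from one member to the other, the barrier in electronic energy above the separated molecules at ωB97M-V/def2-TZVP//B3LYP-D3(BJ)/def2-SVP in the gas phase of the difluoromethyl member lies 2.3 kcal/mol below that of the 4-(trifluoromethyl)phenyl member.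

I have my barriers. Now I open up each transition state and take the bonds one at a time. Bond orders are Wiberg bond orders in the IAO basis and charges are IAO charges, at B3LYP-D3(BJ)/def2-SVP. Where on the path do these saddle points stand? The transition state is early in both members.

C4 carries the change. I ask about O3-C4 now, then C5-C9. I set the two forming bonds side by side, and C5-C9 is further along than O3-C4 at the transition state of the 4-(trifluoromethyl)phenyl member. How evenly do the two forming bonds move in each member? The synchronicity at the transition state of the difluoromethyl member, 0.86, is larger than that at the transition state of the 4-(trifluoromethyl)phenyl member, 0.58.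

Next, the oxygen. O3 is the atom that brings the new bond to C4, and I read its charge in both members. The charge on O3 at the transition state of the 4-(trifluoromethyl)phenyl member, -0.74 e, is more negative than that at the transition state of the difluoromethyl member, -0.71 e. What about the remaining measures of progress? The two members are about the same in the mean share of their change in bond order that the two forming bonds have made, the charge on C5 and the charge on C9, all at the transition state.

Now the end of the step. Both products hold the same ring, with the varied group on C4. The reaction energy in electronic energy between the separate, relaxed molecules of the two sides at ωB97M-V/def2-TZVP//B3LYP-D3(BJ)/def2-SVP in the gas phase for the 4-(trifluoromethyl)phenyl member, -48.8 kcal/mol, is higher than that for the difluoromethyl member, -51.5 kcal/mol.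

One check remains. I return to the barriers once more, and the barrier in electronic energy above the separated molecules at B3LYP-D3(BJ)/def2-SVP in the gas phase for the difluoromethyl member, 11.6 kcal/mol, is lower than that for the 4-(trifluoromethyl)phenyl member, 12.8 kcal/mol.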